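`C[C:3](=O)[O:9]/[CH:4]=[C:7](/C(=O)C(F)(F)F)[C:5](C)=[O:2]>>C[C:3](=O)[O:2]/[C:5](C)=[C:7](/C(=O)C(F)(F)F)[CH:4]=[O:9]`

`CC(C)C/[C:7](=[CH:4]/[O:9][C:3](C)=O)[C:5](C)=[O:2]>>CC(C)C/[C:7]([CH:4]=[O:9])=[C:5](\C)[O:2][C:3](C)=O`

The pair shown is made of two reactions of a single class: from left to right as drawn, a 1,5-shift of an acyl group between the two oxygens of an enol ester of a 1,3-dicarbonyl compound each time.

The single change between the two structures is the group on C7: a trifluoroacetyl group in the trifluoroacetyl member, an isobutyl group in the isobutyl member. On the left-hand side of each reaction stands the enol ester: the acetyl group, with its carbonyl carbon C3, is attached through O9 to C4, and C5 is a ketone carbon that bears a methyl group. On the right-hand side stands an isomer of it: the acetyl group is attached through O2 to C5, and C4 is an aldehyde carbon. In both reactions, O2-C3 forms and O9-C3 breaks. C5-C7 rises to a double bond, and C4-O9 rises to a double bond. O2-C5 drops to a single bond, and C7-C4 drops to a single bond. The varied group stands directly on C7 on both sides, attached through its carbonyl carbon in the trifluoroacetyl member and through its methylene carbon in the isobutyl member. C7 is itself an atom whose bonds change; it is next to C4 and C5, two bonds from O2 and O9, and three bonds from C3 on either side.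

The structures of reactants and products were optimised once, at B3LYP-D3(BJ)/def2-SVP, and their harmonic frequencies come from that level too; which member has the lower, that is the more negative, reaction energy is said only for differences above 1.0 kcal/mol; the level B3LYP-D3(BJ)/def2-SVP and the gas phase are common to the four reaction energies; either member's reaction energy is a difference between the reactant and the product, each at its lowest located minimum: right-hand side less left-hand side; the zero-point-corrected energy of a molecule is its electronic energy together with what its harmonic vibrations hold at absolute zero.

In electronic energy the trifluoroacetyl member shows a reaction energy of 0.6 kcal/mol, the isobutyl member one of 3.1 kcal/mol; the trifluoroacetyl member's reaction energy is the lower of the two, by 2.5 kcal/mol.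

The trifluoroacetyl member has a reaction energy of 0.6 kcal/mol in the zero-point-corrected energy, the isobutyl member one of 2.8 kcal/mol: a difference of 2.2 kcal/mol, and the trifluoroacetyl member lies lower.

Run the isobutyl member's reaction forwards and the trifluoroacetyl member's backwards, on paper: the energy of that exchange is the isobutyl member's reaction energy less the trifluoroacetyl member's.

As the kind of energy changes, the trifluoroacetyl member's reaction energy shifts by 0.0 kcal/mol, the isobutyl member's by -0.3 kcal/mol; the difference was +2.5 kcal/mol and becomes +2.2 kcal/mol: a change of 0.3 kcal/mol.

In this class, where 294 pairs of 224 reactions are counted, 0.1 kcal/mol is the median size of a difference's change, 0.3 kcal/mol that of a reaction energy's shift; in eight pairs out of ten the change is 0.3 kcal/mol or less; a lower member can be named in electronic energy in 76 pairs: in the zero-point-corrected energy the same member is lower in 69, the other in none, and the call is too close in 7; this pair was itself counted.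

If a further pair from the class is to be judged, no correction is applied: the difference in electronic energy is taken over in the zero-point-corrected energy, and eight times out of ten that misses by 0.3 kcal/mol or less; of the 76 ranked pairs the ranking survives in 69; for a single reaction energy the median shift is 0.3 kcal/mol, two times the difference's 0.1 kcal/mol or more; what is measured is the change of the kind of energy, not the error of the harmonic treatment.

Held against that rule, this pair's difference changes by 0.3 kcal/mol, within the rule's 0.3 kcal/mol; the trifluoroacetyl member stays the lower member, in electronic energy and in the zero-point-corrected energy.

How often such an estimate holds was counted on some computed cases of the class; for further cases it may hold less often.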